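`CC(=O)c1ccc([C:6](=[O:5])[SiH3:9])cc1>>CC(=O)c1ccc([C:6][O:5][SiH3:9])cc1`

`c1coc([C:6](=[O:5])[SiH3:9])n1>>c1coc([C:6][O:5][SiH3:9])n1`

The two reactions shown share their class: either one, taken from left to right as drawn, is a 1,2-shift of silicon from carbon to oxygen in an acylsilane.

The single change between the two structures is the group on C6: a 4-acetylphenyl group in the 4-acetylphenyl member, an oxazol-2-yl group in the oxazol-2-yl member. On the left-hand side of each reaction stands one molecule, an acylsilane, in which C6 has three neighbours: O5 through a double bond, Si9 through a single bond, and the varied group. On the right-hand side stands one molecule again, an isomer of the left-hand one. Here C6 has two neighbours, O5 and the varied group, and O5 links C6 to Si9. In both reactions the right-hand side has a bond that the left-hand side lacks: Si9-O5 forms. Si9-C6 breaks. C6-O5 drops to a single bond. The varied group stands directly on C6, an atom whose bonds change, on both sides of each reaction, and it is joined there through a ring carbon. In the 4-acetylphenyl member that ring has six carbon atoms, and the acetyl group stands on the ring carbon para to the one bonded to C6. In the oxazol-2-yl member the ring has five atoms, and the carbon bonded to C6 lies between the ring oxygen and the ring nitrogen.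

Right-hand side less left-hand side, taken between the reactant and the product, each at its lowest located minimum: that is either member's reaction energy; lower means more negative or less positive, and a lower member is named only where the two differ by more than 1.0 kcal/mol; the same structures, those optimised at B3LYP-D3(BJ)/def2-SVP, are used at both levels; what is compared throughout is the electronic reaction energy in the gas phase.

Taken at M06-2X/def2-TZVP, the reaction energy is 25.8 kcal/mol in the 4-acetylphenyl member's case and 27.8 kcal/mol in the oxazol-2-yl member's; the difference comes to 2.0 kcal/mol, and the lower value belongs to the 4-acetylphenyl member.

The 4-acetylphenyl member has a reaction energy of 26.5 kcal/mol at ωB97M-V/def2-TZVP, the oxazol-2-yl member one of 28.7 kcal/mol: a difference of 2.2 kcal/mol, and the 4-acetylphenyl member lies lower.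

On paper, the oxazol-2-yl member's reaction forwards and the 4-acetylphenyl member's backwards add up to an exchange, whose energy is the oxazol-2-yl member's reaction energy less the 4-acetylphenyl member's.

From M06-2X/def2-TZVP to ωB97M-V/def2-TZVP, +0.7 kcal/mol is the shift of the 4-acetylphenyl member's reaction energy and +0.9 kcal/mol that of the oxazol-2-yl member's; the difference between the two changes by 0.2 kcal/mol, from +2.0 kcal/mol to +2.2 kcal/mol.

For this class the count runs over 98 pairs, which draw on 80 reactions: one reaction energy shifts by 0.6 kcal/mol and a pair's difference by 0.1 kcal/mol (median sizes); in eight pairs out of ten the difference changes by 0.2 kcal/mol at most; for the 47 pairs that can be ranked at M06-2X/def2-TZVP, the ranking at ωB97M-V/def2-TZVP is the same in 45, reversed in none and too close to call in 2; this pair is part of that count.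

Given a further pair from this class, no correction is applied: the difference at M06-2X/def2-TZVP is taken over at ωB97M-V/def2-TZVP, and eight times out of ten that misses by 0.2 kcal/mol or less; in 45 of the 47 ranked pairs the lower member stays the same; one reaction energy alone shifts by 0.6 kcal/mol in the median, at least double the 0.1 kcal/mol of a difference; the counts compare one setting with the other and give no verdict on either level.

This pair: a change of 0.2 kcal/mol in the difference, within the 0.2 kcal/mol that covers eight pairs in ten; the 4-acetylphenyl member stays the lower member, at M06-2X/def2-TZVP and at ωB97M-V/def2-TZVP.

How often such an estimate holds was counted on some computed cases of the class; for further cases it may hold less often.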